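`c1coc([C:9](/[CH:6]=[CH:1]\[CH:8]=[CH2:3])=[O:7])c1`

One new bond has to be made here: C3-O7 forms, joining the terminal methylene carbon of the dienone chain to the ketone oxygen. No bond is broken outright. In the chain between the two ends the double bonds change places. C3-C8 drops to a single bond, C8-C1 rises to a double bond, C1-C6 drops to a single bond, C6-C9 rises to a double bond, and C9-O7 drops to a single bond. The starting material `[CH2:3]=[CH:8]/[CH:1]=[CH:6]\[C:9](=[O:7])c1ccco1` is an open chain hanging on a furan ring through C9. The product `C1=CCOC(c2ccco2)=C1` carries the same furan on a new six-membered ring that holds one oxygen and one methylene group. The furan itself is drawn the same on both sides of the arrow.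

For somebody planning to use this ring closure, the questions are plain. How high is the barrier? How far does that number depend on the level at which it is evaluated? The saddle point and the minima on both sides were optimised at B3LYP-D3(BJ)/def2-SVP, and the other levels are single points on those geometries. A word on bookkeeping comes before any energy: what follows is electronic energy at B3LYP-D3(BJ)/def2-SVP in the gas phase wherever nothing else is named, with each barrier counted from the reactant at its lowest located minimum.

The shifts come before the barriers, beginning with the level that keeps the name of the geometry's own and takes another basis set. In the calculation, set against B3LYP-D3(BJ)/def2-SVP, B3LYP-D3(BJ)/def2-TZVP//B3LYP-D3(BJ)/def2-SVP moves the barrier, counted from the reactant at its lowest located minimum, by 0.3 kcal/mol, which counts as about the same, both in electronic energy in the gas phase. Then comes the level with a different name: set against B3LYP-D3(BJ)/def2-SVP, M06-2X/6-31G(d)//B3LYP-D3(BJ)/def2-SVP raises the barrier, counted from the reactant at its lowest located minimum, by 1.6 kcal/mol, both in electronic energy in the gas phase.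

Now the barriers themselves, in the same order of levels. At the geometry's own level the ring closure has a 21.6 kcal/mol barrier in electronic energy above the reactant at its lowest located minimum at B3LYP-D3(BJ)/def2-SVP in the gas phase. The next level yields a 21.9 kcal/mol barrier in electronic energy above the reactant at its lowest located minimum at B3LYP-D3(BJ)/def2-TZVP//B3LYP-D3(BJ)/def2-SVP in the gas phase. The third one comes out with a 23.2 kcal/mol barrier in electronic energy above the reactant at its lowest located minimum at M06-2X/6-31G(d)//B3LYP-D3(BJ)/def2-SVP in the gas phase.

What does the ring closure give back once the saddle point is passed? The computed answer at the geometry's own level is a reaction energy of 0.3 kcal/mol in electronic energy between the separate, relaxed molecules of the two sides at B3LYP-D3(BJ)/def2-SVP in the gas phase. For the second level it is a reaction energy of 2.3 kcal/mol in electronic energy between the separate, relaxed molecules of the two sides at B3LYP-D3(BJ)/def2-TZVP//B3LYP-D3(BJ)/def2-SVP in the gas phase. The third level ends on a reaction energy of -3.7 kcal/mol in electronic energy between the separate, relaxed molecules of the two sides at M06-2X/6-31G(d)//B3LYP-D3(BJ)/def2-SVP in the gas phase. Outside that comparison, ωB97M-V/def2-TZVP, which benchmarks usually find more accurate, gives this step a reaction energy of -2.0 kcal/mol on the same geometries. In electronic energy the step is therefore downhill, not uphill.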